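The groups on the reacting atoms can be read straight off the drawing: `CC[C:5](C)=[C:3]=O.CC[C:6](C)=[C:1]=O>>CC[C@@:5]1(C)[C:3](=O)[C@:6](C)(CC)[C:1]1=O`. The step drawn here, read from left to right, is a [2+2] cycloaddition of two ketenes to a cyclobutane-1,3-dione. On the left stand two molecules of one compound, `CCC(C)=C=O`, told apart only by their labels. In one of them, C5 carries a methyl and an ethyl group and is double-bonded to C3, and C3 is double-bonded to oxygen. In the other, C6 plays the part of C5 with its own methyl and ethyl groups, and C1 plays the part of C3 with its own oxygen. On the right stands a single molecule, `CC[C@@:5]1(C)[C:3](=O)[C@:6](C)(CC)[C:1]1=O`. Two bonds are new on that side, C5-C1 and C3-C6, and each joins a carbon of one starting molecule to a carbon of the other. The new bonds close a ring of four carbon atoms, with the two carbonyl carbons, C3 and C1, opposite each other. Nothing comes off in the step. C5-C3 drops to a single bond, and C6-C1 drops to a single bond. C5 and C6 each end up bonded to four carbons. The product drawing carries stereo marks at C5 and C6, and the starting molecules carry none. Geometries, harmonic frequencies and energies are all computed at B3LYP-D3(BJ)/def2-SVP in the gas phase; both reaction energies are taken between the separate, relaxed molecules of the two sides, the reactant side's energy being taken off the product side's; in this class two molecules become one. This step's reaction energy is -33.7 kcal/mol in electronic energy and -30.3 kcal/mol with zero-point energy: a correction of +3.4 kcal/mol. The correction is a change in zero-point energy, the energy that every vibration keeps even at absolute zero: one molecule made from two has more vibrations than the two had together. Taking every class together, over 22,029 computed steps in which two molecules become one, none larger than 28 non-hydrogen atoms, the middle one of the corrections is +4.5 kcal/mol; four in five stay between +3.4 kcal/mol and +5.6 kcal/mol; so a step of no known class is estimated by its electronic reaction energy plus 4.5 kcal/mol, with 1.1 kcal/mol as the margin. That margin comes from the classes counted, most of them cycloadditions, and holds less often outside them. Set apart as this class, 52 counted steps show a median correction of +3.4 kcal/mol, with +3.2 kcal/mol to +3.7 kcal/mol for four in five; this step lies inside that range. For a further step of the class: add 3.4 kcal/mol to its electronic reaction energy to obtain the one with zero-point energy; margin 0.3 kcal/mol, as far as that range reaches from the median; neither margin says how accurate a reaction energy is at this level: each measures the spread of the correction. For this step the coarser estimate is -29.2 kcal/mol, the computed value -30.3 kcal/mol: 1.1 kcal/mol away, inside the coarser rule's margin of 1.1 kcal/mol. The class's rule on this step: -33.7 kcal/mol plus 3.4 kcal/mol gives -30.3 kcal/mol, which is the computed value to the tenth; the nearer estimate is the class's.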